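`[H]/N=[C:3](/[CH:8]=[CH:4]\C)[N:7](C)C`

The bonds to make and break, N7-C4 and N7-C3, belong to this one step: `[H]/N=[C:3](/[CH:8]=[CH:4]\C)[N:7](C)C>>C[CH:4]([CH:8]=[C:3]=N)[N:7](C)C`. The steps of its class are taken from two public data sets and computed anew: those in which the same pattern of bonds between the same elements forms, breaks and changes in order.

What is the starting molecule? It is an open-chain amidine with no ring and no formal charge. C3 holds three neighbours: a doubly bonded nitrogen that carries one hydrogen, the dimethylamino nitrogen N7, and the alkenyl carbon C8. C8 bears one hydrogen and is double-bonded to C4. C4 bears one hydrogen and a methyl group.

Which group changes its place? The dimethylamino group does, and N7 keeps both of its methyl groups throughout. N7-C3 breaks and N7-C4 forms. C3 and C4 are joined through C8, so the group passes from one carbon to another across that three-carbon stretch.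

What becomes of the double bonds? C8-C4 drops to a single bond. C3-C8 rises to a double bond. The double bond from C3 to its nitrogen stays in place, and no bond to hydrogen changes.

What is new in the product? C4 now bears N7 beside its methyl group, its hydrogen and C8, which makes four different groups on that carbon. C3 has lost its amino group and stands between two double bonds, one to C8 and one to the nitrogen: the product is a ketenimine with a dimethylamino group on C4.

What shape do the reacting atoms take on the way? At the saddle point N7, C3, C8 and C4 form a ring of four atoms.

On geometries from B3LYP-D3(BJ)/def2-SVP throughout: electronic energies in the gas phase, with barriers from the minimum at the reactant end of the path. -1.2 kcal/mol: by so much this step's barrier moves from M06-2X/def2-TZVP, 61.1 kcal/mol, to ωB97M-V/def2-TZVP, 59.9 kcal/mol. Among the 181 steps of its class computed alike the median move is -1.5 kcal/mol; between -2.2 kcal/mol and -0.9 kcal/mol lie eight of ten: this step lies inside that span. A next step of this class computed alike: its barrier at M06-2X/def2-TZVP plus the class's median, give or take 0.7 kcal/mol, is what to expect at ωB97M-V/def2-TZVP: it held in eight of ten or more of these steps. This step's own sum, 59.6 kcal/mol, misses its barrier at ωB97M-V/def2-TZVP by 0.3 kcal/mol: within the allowance; with nothing added the two barriers lie 1.2 kcal/mol apart; this step is itself among the 181 steps counted.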